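Study note for later, the step as drawn: `C[C:4](C)=[NH:1].[H]/N=C(/C)[N:2]([NH2:3])[CH3:5]>>[H]/N=C(C)\[N:2]=[N:3]/[H].C[C:4](C)([NH2:1])[CH3:5]`.

Read the structures first. In `C[C:4](C)=[NH:1]`, C4 carries two methyl groups and a double bond to N1, and N1 carries one hydrogen. In `[H]/N=C(/C)[N:2]([CH3:5])[NH2:3]`, N2 carries three groups: the methyl carbon C5, the nitrogen N3, and a carbon that holds a methyl group of its own and a double bond to another nitrogen. N3 carries two hydrogens, and H3 is one of them. On the product side, `C[C:4](C)([CH3:5])[NH2:1]` has C4 with three methyl groups, C5 among them, and N1 with two hydrogens, the former H3 among them. In `[H]/[N:3]=[N:2]\C(C)=N/[H]`, N2 and N3 are joined by a double bond, with one hydrogen left on N3.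

Two bonds form, C4-C5 and N1-H3. Two bonds break, C5-N2 and H3-N3. N2-N3 rises to a double bond, and C4-N1 drops to a single bond. C5 moves from N2 to C4, and H3 moves from N3 to N1. At the transition state the reacting atoms C4, N1, H3, N3, N2 and C5 form a ring of six atoms.

Two conventions for these notes. Barriers are counted from the complex of the two partners; unless something else is named they are given in electronic energy, in the gas phase, at B3LYP-D3(BJ)/def2-SVP. Also, by bond order is meant the Wiberg bond order in the IAO basis, by charge the IAO charge.

Start the walk along the path with C5-N2 and N1-H3. 25% into the stretch of the path in which the bonds change, the electronic energy at B3LYP-D3(BJ)/def2-SVP in the gas phase stands at 59.6 kcal/mol above the complex of the two partners; C4-C5 is 2.78 Å long (bond order 0.02), N1-H3 is 1.70 Å long (0.13), C5-N2 is 2.12 Å long (0.67), H3-N3 is 1.03 Å long (0.78).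

Where does the transition state lie? The transition state lies at 51% of the stretch of the path in which the bonds change. How high does the path go there? The climb comes out as an 84.2 kcal/mol barrier in electronic energy above the complex of the two partners at B3LYP-D3(BJ)/def2-SVP in the gas phase. Right beside it stands a 94.0 kcal/mol barrier in electronic energy above the complex of the two partners at ωB97M-V/def2-TZVP//B3LYP-D3(BJ)/def2-SVP in the gas phase.

Now C4-C5 and H3-N3 are the bonds to look at. 51% into the stretch of the path in which the bonds change, the electronic energy at B3LYP-D3(BJ)/def2-SVP in the gas phase stands at 84.2 kcal/mol above the complex of the two partners; C4-C5 is 2.61 Å long (bond order 0.23), N1-H3 is 1.10 Å long (0.67), C5-N2 is 2.39 Å long (0.33), H3-N3 is 1.55 Å long (0.23).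

The point at 51% of that stretch is not the path's end: its energy stands 66.1 kcal/mol above the minimum at the product end of the path. The step has a reaction energy of 18.1 kcal/mol in electronic energy between the minima at the two ends of the path at B3LYP-D3(BJ)/def2-SVP in the gas phase.

Do the bonds change together or one after the other? Along the path N1-H3 changes before C4-C5, and along the path H3-N3 changes before C4-C5. Along the path C4-C5 lags behind C5-N2. Along the path the bonds change in one stage.

Where along the stretch does C4-C5 reach the midpoint of its change? C4-C5 reaches half of its change at 67% of the stretch of the path in which the bonds change.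

And what about the two bonds to H3, do they change as a pair? Along the path H3-N3 and N1-H3 change together.

How do the other bonds compare with C4-C5 at the transition state? C5-N2 is further along than C4-C5 at the transition state, and N1-H3 is further along than C4-C5 at the transition state.

Is the transition state early, central or late? Judged by how far the bond changes have come at the transition state, 60% on average (under 40% early, over 60% late), the transition state is central; the per cent of the stretch says where it lies on the way, which is another measure.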